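On seeing `COC(=O)[N-:4]/[N+:2](C)=[N:1]/C.O=[N+]([O-])[CH:9]=[CH2:8]>>COC(=O)[N:4]1[N:2](C)[N:1](C)[CH2:8][C@@H:9]1[N+](=O)[O-]`, the forecaster thought about the two ends of the three-nitrogen unit, and it judged that they would differ in their readiness to bond.

As drawn, from left to right, this step is a 1,3-dipolar cycloaddition of an azimine to an alkene. Partner A is `C/[N:1]=[N+:2](\C)[N-:4]C(=O)OC`, which bears N1, N2 and N4, and partner B is `[CH2:8]=[CH:9][N+](=O)[O-]`, which bears C8 and C9.

The drawing gives the layout. N4 carries the formal negative charge and the ester group. N2 in the middle carries the formal positive charge and a methyl group, and N1 at the other end carries a methyl group of its own. C9 bears the nitro group, and C8 is the bare methylene end. N1-C8 and N4-C9 are the two bonds that form. C8-C9 drops to a single bond, and N1-N2 drops to a single bond. The product `COC(=O)N1[C@@H]([N+](=O)[O-])CN(C)N1C` holds a five-membered ring of three nitrogens and two carbons.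

The forecaster reasoned that the nitro group would draw electron density away from C9 and leave C8 as the electrophilic end. The forecaster argued that the charge on N4 would spread into the ester carbonyl and that N1 would be the more available donor. The forecaster expected N1-C8 to be well formed at the transition state. N4-C9 was expected to stay long, since it would join the two deactivated ends. The forecaster judged partner B very reactive and partner A still reactive despite its stabilised charge. A free-energy cost for ordering the two partners should then come on top of the electronic barrier. With one bond well formed and the other long, the forecaster concluded that the transition state would be early.

What follows comes from the calculation, and unless the sentence names something else, read every energy as free energy (harmonic, 1 atm) at ωB97M-V/def2-TZVP on geometries from B3LYP-D3(BJ)/def2-SVP in the gas phase and every barrier as measured from the complex of the two partners. Along the path the bonds change in one stage. The transition state is endo, and the reacting atoms form a ring of five atoms.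

For the climb to that transition state, the calculation gives a barrier that comes to 17.4 kcal/mol above the complex of the two partners, in free energy (harmonic, 1 atm) at ωB97M-V/def2-TZVP//B3LYP-D3(BJ)/def2-SVP in the gas phase. The blind forecast of 17.0 kcal/mol for the barrier in free energy (harmonic, 1 atm) above the complex of the two partners at ωB97M-V/def2-TZVP//B3LYP-D3(BJ)/def2-SVP in the gas phase proved 0.4 kcal/mol too low, which counts as a hit. The whole step comes out with a reaction energy that comes to -29.6 kcal/mol between the minima at the two ends of the path, in free energy (harmonic, 1 atm) at ωB97M-V/def2-TZVP//B3LYP-D3(BJ)/def2-SVP in the gas phase.

What do the two partners pay on the way up? Partner A pays an electronic distortion energy of partner A of 11.8 kcal/mol at B3LYP-D3(BJ)/def2-SVP in the gas phase. Partner B pays an electronic distortion energy of partner B of 9.8 kcal/mol at B3LYP-D3(BJ)/def2-SVP in the gas phase. Against these stands an electronic interaction energy of -24.7 kcal/mol between the two distorted partners at the transition state at B3LYP-D3(BJ)/def2-SVP in the gas phase.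

Next comes the geometry of the two new bonds. The optimised transition state has N1-C8 measuring 1.96 Å at the transition state. The forecast of 2.05 Å for N1-C8 proved 0.09 Å too long, which counts as a hit. The product has N1-C8 measuring 1.46 Å at the product end of the path. The same transition state has N4-C9 measuring 2.21 Å at the transition state. The forecast of 2.50 Å for N4-C9 proved 0.29 Å too long. In the product the ring holds N4-C9 measuring 1.42 Å at the product end of the path.

The motion across the top of the barrier comes next, and the transition state has a single imaginary frequency of 397i cm-1. Of the stretching of the two forming bonds in the imaginary mode, N1-C8 makes up 72%, and of the stretching of the two forming bonds in the imaginary mode, N4-C9 makes up 28%.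

The electrons remain to be looked at. By bond order is meant the Wiberg bond order in the IAO basis, by charge the IAO charge, at B3LYP-D3(BJ)/def2-SVP. Partner A has given up 0.09 e of charge at the transition state, and partner B has taken up 0.09 e of charge at the transition state. Among the bonds of the old framework, the structure has N1-N2 with a bond order of 1.28 at the transition state, C8-C9 with a bond order of 1.42 and N2-N4 with a bond order of 1.29. The new bonds show N1-C8 with a bond order of 0.49 and N4-C9 with a bond order of 0.30. N1-C8 has covered 48% of the way to its product bond order, and N4-C9 has covered 28% of the way to its product bond order. The two forming bonds have made 38% of their change in bond order on average, and the pair has a synchronicity of 0.75 at the transition state.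

On where the transition state lies along the path, the blind forecast that the transition state would be early holds: the transition state is early.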